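Student: Could you walk me through what changes between the two sides of this step, atom by atom?

Tutor: Gladly. Take the step as drawn: `C[C:5](Oc1ccccc1)=[CH2:7].C[C:2](=[O:1])[O:8][OH:10]>>C[C@@:5]1(Oc2ccccc2)[CH2:7][O:10]1.C[C:2]([OH:1])=[O:8]`.

The step drawn here, read from left to right, is an epoxidation of an alkene by a peracid (the Prilezhaev reaction).

Start with what stands on the reacting atoms of the alkene `[CH2:7]=[C:5](C)Oc1ccccc1`. C5 carries a methyl group and the oxygen of a phenoxy group, and a double bond joins it to C7, a methylene end with two hydrogens and no other substituent. Now look at the peracid `C[C:2](=[O:1])[O:8][OH:10]`. C2 carries a methyl group, a double bond to O1 and a single bond to O8; O8 is bonded to O10, and O10 bears H10.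

The product side also holds two molecules. One is `C[C@@]1(Oc2ccccc2)CO1`, an epoxide: a three-membered ring of two carbons and one oxygen. The other is `CC(=O)O`, acetic acid.

Now take the bonds in turn. O10 passes from O8 to the alkene carbons: O10-O8 breaks, C5-O10 forms and C7-O10 forms. C7-C5 drops to a single bond. H10 passes from O10 to O1: O10-H10 breaks and H10-O1 forms. At C2, the two oxygens trade roles: C2-O1 drops to a single bond, and O8-C2 rises to a double bond. In the epoxide, C5 has four different partners, namely the methyl carbon, the phenoxy oxygen, C7 and O10, and the drawing gives this centre one definite configuration.

One set of geometries, optimised at B3LYP-D3(BJ)/def2-SVP, serves both levels; a reaction energy is the difference between the separate, relaxed molecules of the two sides; the energies are electronic, in the gas phase.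

This step's reaction energy reads -54.6 kcal/mol at M06-2X/def2-TZVP and -51.5 kcal/mol at ωB97M-V/def2-TZVP; the shift is +3.1 kcal/mol.

In this class, with 503 steps counted, the median shift is +3.1 kcal/mol, with eight of ten between +2.5 kcal/mol and +3.8 kcal/mol; among those counted, this step lies inside that span.

With a further step of this class in hand, its reaction energy at M06-2X/def2-TZVP plus 3.1 kcal/mol stands for the one at ωB97M-V/def2-TZVP; 0.7 kcal/mol is the margin (how far that span reaches from its median); the margin is on the shift between the two levels alone, not on how accurate either level is.

Worked on this step, -54.6 kcal/mol plus 3.1 kcal/mol makes -51.5 kcal/mol: the value at ωB97M-V/def2-TZVP, to the tenth.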